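`COC[C:4](=O)[O:1]/[C:7](C)=[N:8]/C`

The bonds to be made and broken, N8-C4 and O1-C4, both end at the acyl carbon C4 in the reaction `COC[C:4](=O)[O:1]/[C:7](C)=[N:8]/C>>COC[C:4](=O)[N:8](C)[C:7](C)=[O:1]`. The step drawn here, read from left to right, is a Mumm rearrangement. The reactant `C/[N:8]=[C:7](\C)[O:1][C:4](=O)COC` is an open chain in which O1 links two carbons. On one side of O1 stands C4, the carbonyl carbon of a methoxyacetyl group: it carries a doubly bonded oxygen and a methylene group, and that methylene bears a methoxy group. On the other side stands C7, which carries a methyl group and a double bond to N8; N8 bears a methyl group of its own. N8 and C4 are linked through O1 and C7 in this chain, and the step involves one molecule on each side. N8-C4 forms and O1-C4 breaks. In the same step, C7-O1 rises to a double bond and C7-N8 drops to a single bond. The product `COC[C:4](=O)[N:8](C)[C:7](C)=[O:1]` is an imide: N8 carries three carbons, namely C4, C7 and its methyl carbon, and O1 is the carbonyl oxygen of an acetyl group whose carbonyl carbon is C7. The zero of every barrier is the reactant at its lowest located minimum; the level is B3LYP-D3(BJ)/def2-SVP throughout, and the kind of energy is electronic; nothing was optimised in a solvent model: the gas-phase geometries are kept, and the energy in such a model is computed on them as they are. For this step the calculation gives a barrier of 15.9 kcal/mol in a conductor-like polarizable continuum model of acetonitrile and of 15.5 kcal/mol in the SMD (solvation model based on density) continuum model of acetonitrile; that makes a shift of -0.4 kcal/mol. Across the 155 steps counted in this class, the shifts centre on a median of -0.5 kcal/mol, with eight of ten inside -0.8 kcal/mol to -0.3 kcal/mol; this step is one of the counted; it lies within that span. If a further step of this class is in question, the barrier in the conductor-like model of acetonitrile less 0.5 kcal/mol serves as the estimate of the one in the SMD model of acetonitrile; the margin on that is 0.3 kcal/mol, the span's greatest distance from the median; the margin tells how well the one model's barrier can stand in for the other's, nothing on either model's accuracy; more than half of the median shift is margin here (0.3 kcal/mol of 0.5 kcal/mol): the direction carries to a further step, the size much less so. This step's barrier by the rule is 15.9 kcal/mol less 0.5 kcal/mol, which is 15.4 kcal/mol, beside 15.5 kcal/mol computed in the SMD model of acetonitrile, a distance of 0.1 kcal/mol, inside the margin; the barrier in the conductor-like model of acetonitrile, left as it is, lies 0.4 kcal/mol from the value computed in the SMD model of acetonitrile.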